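`COC[c:6]1o[cH:8][cH:3][cH:4]1.C[N:1]=[O:9]>>COC[C@:6]12O[C@H:8]([CH:3]=[CH:4]1)[O:9][N:1]2C`

`CC[c:6]1o[cH:8][cH:3][cH:4]1.C[N:1]=[O:9]>>CC[C@:6]12O[C@H:8]([CH:3]=[CH:4]1)[O:9][N:1]2C`

One class holds both reactions shown: taken from left to right as drawn, either one is a hetero-Diels-Alder reaction of a diene with a heterodienophile.

Both reactions share one partner and one set of bond changes. In the methoxymethyl member and in the ethyl member alike, the left-hand side holds nitrosomethane, with its methyl on N1 and a double bond between N1 and O9, and a furan that carries one group on C6. The furan's other carbon beside the ring oxygen, C8, bears a hydrogen. The right-hand side of each reaction is one molecule, the adduct of the two. It has two bonds that the left-hand side lacks: C6-N1 and C8-O9. These close a new six-membered ring of C6, C4, C3, C8, O9 and N1. C6-C4, C3-C8 and N1-O9 each drops to a single bond, and C4-C3 rises to a double bond.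

The one group that is changed stands on C6, an atom that takes a new bond, on both sides. In the methoxymethyl member it is a methylene carbon bonded to C6 and carrying an oxygen with a methyl on it; in the ethyl member that methylene carbon carries a methyl directly. On the right-hand side C6 holds this group and has N1, C4 and the ring oxygen as its other neighbours.

Neither kind of energy has structures of its own: structures and harmonic frequencies are those of B3LYP-D3(BJ)/def2-SVP; a difference of 1.0 kcal/mol or less is too close to call; above that, the lower reaction energy is the more negative or less positive one; right-hand side less left-hand side, taken between the separate, relaxed molecules of the two sides: that is either member's reaction energy; the reaction energies compared come from the single level B3LYP-D3(BJ)/def2-SVP, for the gas phase; the zero-point-corrected energy of a molecule is its electronic energy together with what its harmonic vibrations hold at absolute zero.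

In electronic energy, -5.2 kcal/mol is computed as the reaction energy of the methoxymethyl member, -3.8 kcal/mol as that of the ethyl member, so that the methoxymethyl member lies 1.4 kcal/mol lower.

The methoxymethyl member's reaction energy in the zero-point-corrected energy amounts to -1.4 kcal/mol, the ethyl member's to 0.0 kcal/mol: the methoxymethyl member is lower in reaction energy by 1.4 kcal/mol.

On paper, the ethyl member's reaction forwards and the methoxymethyl member's backwards add up to an exchange, whose energy is the ethyl member's reaction energy less the methoxymethyl member's.

The methoxymethyl member's reaction energy shifts by +3.8 kcal/mol between electronic energy and the zero-point-corrected energy; the ethyl member's shifts by +3.8 kcal/mol: the difference stays at +1.4 kcal/mol, the same to the tenth.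

For this class the count runs over 479 pairs, which draw on 470 reactions: one reaction energy shifts by 5.2 kcal/mol and a pair's difference by 0.2 kcal/mol (median sizes); in eight pairs out of ten the difference changes by 0.4 kcal/mol at most; of 337 pairs with a lower member in electronic energy, that member is still the lower in the zero-point-corrected energy in 329, the other one in none, and the call is too close in 8; this pair is part of that count.

If a further pair from the class is to be judged, no correction is applied: the difference in electronic energy is taken over in the zero-point-corrected energy, and eight times out of ten that misses by 0.4 kcal/mol or less; the ranking is kept in 329 of 337 ranked pairs; one reaction energy alone shifts by 5.2 kcal/mol in the median, at least double the 0.2 kcal/mol of a difference; what is measured is the change of the kind of energy, not the error of the harmonic treatment.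

The rule holds exactly here: the difference is the same to the tenth at both settings; and the methoxymethyl member keeps the lower reaction energy from electronic energy to the zero-point-corrected energy.

How often such an estimate holds was counted on some computed cases of the class; for further cases it may hold less often.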